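`c1cc(/[C:7](C2[C@H]3CC[C@@H](C=2C)C3)=[C:5](\c2ccccc2)[C:4](=[O:2])[N:3]2[CH2:1]CC[CH2:6]2)ccc1`
`FC(c1cc2c(nc([nH]2)C(c2ccc(cc2)-c2cccc(C#N)c2)=C2C[CH2:9][N:11]([CH2:10]C2)[C:12](=[O:13])[c:8]2cccn2C)cc1F)(F)F`

Rings first. A bridged bicyclic alkene, a norbornene with a methyl on one alkene carbon, holds C7 on the other alkene carbon. C7 carries a phenyl ring and forms an alkene with C5, which carries a second phenyl ring. C5 joins C4, and C4 bears O2 and N3. N3 sits in a five-membered saturated ring, a pyrrolidine, with C1 and C6 as the carbons beside it. That is molecule A: `c1cc(/[C:7](C2[C@H]3CC[C@@H](C=2C)C3)=[C:5](\c2ccccc2)[C:4](=[O:2])[N:3]2[CH2:1]CC[CH2:6]2)ccc1`.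

Now the second drawing. A pyrrole with a methyl on its nitrogen joins through C8 to C12, and C12 bears O13 and N11. N11 sits in a six-membered saturated ring, a piperidine, with C9 and C10 beside it. Across that ring, an exocyclic alkene carbon carries a benzimidazole with fluorine and trifluoromethyl groups, and also a biphenyl with a cyano group. That is molecule B: `FC(c1cc2c(nc([nH]2)C(c2ccc(cc2)-c2cccc(C#N)c2)=C2C[CH2:9][N:11]([CH2:10]C2)[C:12](=[O:13])[c:8]2cccn2C)cc1F)(F)F`.

In each the step is a turn around the carbon-nitrogen bond of a tertiary amide. I compare the axes. Alike: each carbonyl carbon holds a ring nitrogen, and two ring methylene carbons flank each nitrogen. Different: the ring at N3 is five-membered, and the ring at N11 is six-membered. C4 hangs on an alkene carbon, and C12 hangs on a pyrrole carbon. Both energies and geometries were computed with a neural network potential named OrbMol v2.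

I walk through the first turn. The side of O2 of molecule A is held by C6 before the turn and by C1 after the turn. At the saddle point C6 and C1 of molecule A straddle the carbonyl plane and lean toward O2. At the saddle point the torsion O2-C4-N3-C1 of molecule A comes to 57°; it is about 180° before the turn and about 0° after the turn. The torsion angle O2-C4-N3-C6 of molecule A reads -60° at the transition state, against about 0° before the turn and about -175° after the turn. Before the turn C4-N3 of molecule A is 1.35 Å, at the transition state 1.44 Å, after the turn 1.35 Å. The sum of the three bond angles at N3 of molecule A moves from 360° through about 330° at the transition state to 360°. C4-O2 of molecule A reads 1.21 Å at the transition state, against 1.22 Å before the turn and 1.23 Å after the turn. At the saddle point the twist about C5-C4 (zero when flat) of molecule A comes to about 45°; it is about 60° before the turn and about 65° after the turn.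

I walk through the second turn. Before the turn C10 of molecule B stands on the side of O13, and after the turn C9 does. The different groups on the exocyclic alkene carbon make C10 and C9 of molecule B inequivalent: the two ends differ in whether O13 lies on the benzimidazole side or the biphenyl side. C12-N11 of molecule B reads 1.44 Å at the saddle point, against 1.36 Å before the turn and 1.37 Å after the turn. A turn about C8-C12 of molecule B comes with the motion. OrbMol v2 imitates ωB97M-V with def2-TZVPD.

Now the energies. Gas-phase electronic energy is meant, counted from the starting form. I read a 19.1 kcal/mol barrier for molecule A and a barrier of 12.6 kcal/mol for molecule B. One starting conformer of each molecule was followed. The end of molecule A lies at 0.8 kcal/mol against the start, which counts as level. The end of molecule B lies 2.6 kcal/mol above the start. Each molecule has one computed saddle point here, and more may exist. I set the two values side by side. The barrier of molecule A is 6.5 kcal/mol higher than that of molecule B. I look once again at the outer rings: the bridged bicycle in the first drawing, the benzimidazole and the biphenyl in the second. These molecules differ in more than the groups next to the axis.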